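`FC(F)(F)[C:2]1=[C:4](C(F)(F)F)[C@:1]2(c3ccc(Br)cc3)O[C@H:3]1[CH:7]=[CH:5]2`

A: Both reactants share one bridged skeleton. C1 and C3 are the bridgeheads, and an oxygen links them. C2 and C4 form a double bond, and each of these two carbons carries a trifluoromethyl group. C5 and C7 form the other two-carbon bridge, also as a double bond. The group on C1 is what varies: 4-bromophenyl in `FC(F)(F)[C:2]1=[C:4](C(F)(F)F)[C@@:1]2(c3ccc(Br)cc3)[CH:5]=[CH:7][C@@H:3]1O2` and (methoxycarbonyl)methyl in `COC(=O)C[C@@]12C=C[C@@H](O1)C(C(F)(F)F)=C2C(F)(F)F`.

B: Where does that group stand relative to the reacting atoms?

A: Directly on one of them. C1-C5 and C3-C7 break, C5 and C7 leave as acetylene, `C#C`, and the ring left behind with its oxygen is a furan, in the aryl case `FC(F)(F)[c:2]1[cH:3]o[c:1](-c2ccc(Br)cc2)[c:4]1C(F)(F)F`. The trifluoromethyl groups on C2 and C4 are the same in both members.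

B: What would one expect from the structures alone?

A: The forecaster reasoned that C1 would start as a saturated carbon with no pi system within reach of its group. The forecaster expected C1 to become part of the forming furan ring at the transition state. A group able to conjugate should gain stabilization just as the barrier is crossed. The forecaster thought the 4-bromophenyl group could do this. The (methoxycarbonyl)methyl group should offer no direct conjugation through its saturated linker. The forecaster judged that the bridgehead would moderate the benefit. The forecaster concluded that the 4-bromophenyl member would have the lower barrier, and it guessed the gap as well. Unless something else is named, an energy here is an electronic energy at ωB97M-V/def2-TZVP on geometries from B3LYP-D3(BJ)/def2-SVP in the gas phase, and a barrier is counted from the reactant at its lowest located minimum. The blind forecast that the 4-bromophenyl member would have the lower barrier holds: the barrier in electronic energy above the reactant at its lowest located minimum at ωB97M-V/def2-TZVP//B3LYP-D3(BJ)/def2-SVP in the gas phase for the 4-bromophenyl member, 39.7 kcal/mol, is lower than that for the (methoxycarbonyl)methyl member, 40.9 kcal/mol. On the size, the blind forecast of 1.5 kcal/mol for the gap by which the 4-bromophenyl member would lie below the other, both barriers taken in electronic energy above the reactant at its lowest located minimum at ωB97M-V/def2-TZVP//B3LYP-D3(BJ)/def2-SVP in the gas phase, came out 0.3 kcal/mol too large, which counts as a hit.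

B: And from one member to the other?

A: In the calculation, the barrier in electronic energy above the reactant at its lowest located minimum at ωB97M-V/def2-TZVP//B3LYP-D3(BJ)/def2-SVP in the gas phase of the 4-bromophenyl member lies 1.2 kcal/mol below that of the (methoxycarbonyl)methyl member.

B: Now the transition states. Begin at the bonds on the bridgeheads, C1-C5 and C3-C7.

A: Charges are IAO charges and bond orders are Wiberg bond orders in the IAO basis, at B3LYP-D3(BJ)/def2-SVP. C1-C5 and C3-C7 are about equally far along at the transition state of the (methoxycarbonyl)methyl member. That member shows a synchronicity of 0.99 at the transition state of the (methoxycarbonyl)methyl member.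

B: And the 4-bromophenyl member?

A: It shows a synchronicity of 0.94 at the transition state of the 4-bromophenyl member.

B: What of the charges at the four ends of the breaking bonds?

A: The two members are about the same in the mean share of their change in bond order that the two breaking bonds have made, the charge on C1, the charge on C3, the charge on C7 and the charge on C5, all at the transition state. As for the place of the saddle point on the path, the transition state is central in both members.

B: Where does the step end?

A: The reaction energy in electronic energy between the separate, relaxed molecules of the two sides at ωB97M-V/def2-TZVP//B3LYP-D3(BJ)/def2-SVP in the gas phase for the 4-bromophenyl member, 14.4 kcal/mol, is lower than that for the (methoxycarbonyl)methyl member, 15.6 kcal/mol.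

B: And the barriers at the level of the geometries?

A: The barrier in electronic energy above the reactant at its lowest located minimum at B3LYP-D3(BJ)/def2-SVP in the gas phase for the (methoxycarbonyl)methyl member, 36.2 kcal/mol, is higher than that for the 4-bromophenyl member, 33.9 kcal/mol.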